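The isopropoxy member: `CO[C:5](=O)[C@@:3]1(C)[CH:8]=[CH:1][CH:4]=[C:9]1OC(C)C>>CO[C:5](=O)[C@@H:8]1[C:3](C)=[C:9](OC(C)C)[CH:4]=[CH:1]1`

The methoxycarbonyloxy member: `COC(=O)O[C:9]1=[CH:4][CH:1]=[CH:8][C@:3]1(C)[C:5](=O)OC>>COC(=O)O[C:9]1=[C:3](C)[C@@H:8]([C:5](=O)OC)[CH:1]=[CH:4]1`

The two reactions shown share their class: either one, taken from left to right as drawn, is a [1,5]-sigmatropic shift of an acyl group around a cyclopentadiene ring.

Same in both members: a five-membered carbon ring carrying a methyl group and a methyl ester group. Going round the ring: C3, C8, C1, C4, C9. C5 is the carbonyl carbon of the ester group. On the left-hand side of each reaction, C3 is the saturated ring carbon, holding the methyl group and C5. On the right-hand side, C8 is the saturated ring carbon, holding C5 and a hydrogen. Bond changes, identical for the isopropoxy member and the methoxycarbonyloxy member: C5-C8 forms, C5-C3 breaks, C3-C9 rises to a double bond, C1-C4 rises to a double bond, C8-C1 drops to a single bond, C4-C9 drops to a single bond. The one group that is changed sits on C9: an isopropoxy group in the isopropoxy member, a methoxycarbonyloxy group in the methoxycarbonyloxy member, bonded through oxygen in each. Its position, left and right alike: C9 is an end of two of the bonds that change, so the group is on an atom whose bonds change. C9 is next to C3, which carries C5 on the left. C8, which carries C5 on the right, is bonded to C3, one atom further off from the group.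

At neither level is a structure relaxed again: reactants and products stand as optimised at B3LYP-D3(BJ)/def2-SVP; one definition serves both members: right-hand side less left-hand side, taken between the reactant and the product, each at its lowest located minimum; lower means further towards the negative; at 1.0 kcal/mol or less apart, two reaction energies are too close to call; gas phase and electronic energy are common to the four reaction energies.

Taken at B3LYP-D3(BJ)/def2-SVP, the reaction energy is -0.2 kcal/mol in the isopropoxy member's case and -3.3 kcal/mol in the methoxycarbonyloxy member's; the difference comes to 3.1 kcal/mol, and the lower value belongs to the methoxycarbonyloxy member.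

At B3LYP-D3(BJ)/def2-TZVP, -1.1 kcal/mol is computed as the reaction energy of the isopropoxy member, -3.7 kcal/mol as that of the methoxycarbonyloxy member; the two differ by 2.6 kcal/mol, with the methoxycarbonyloxy member the lower.

On paper, the methoxycarbonyloxy member's reaction forwards and the isopropoxy member's backwards add up to an exchange, whose energy is the methoxycarbonyloxy member's reaction energy less the isopropoxy member's.

As the level changes, the isopropoxy member's reaction energy shifts by -0.9 kcal/mol, the methoxycarbonyloxy member's by -0.4 kcal/mol: the difference goes from -3.1 kcal/mol to -2.6 kcal/mol, a change of 0.5 kcal/mol.

Within the class (155 counted pairs from 129 reactions), 0.2 kcal/mol is the median size of a difference's change, 0.5 kcal/mol that of a reaction energy's shift; in eight pairs out of ten the change is 0.5 kcal/mol or less; for the 78 pairs that can be ranked at B3LYP-D3(BJ)/def2-SVP, the ranking at B3LYP-D3(BJ)/def2-TZVP is the same in 73, reversed in none and too close to call in 5; this pair was itself counted.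

For a pair of the class that was not counted, the difference at B3LYP-D3(BJ)/def2-SVP serves as the estimate at B3LYP-D3(BJ)/def2-TZVP, to within 0.5 kcal/mol eight times out of ten; the lower member stays the lower in 73 of 78 pairs that can be ranked; one reaction energy alone shifts by 0.5 kcal/mol in the median, at least double the 0.2 kcal/mol of a difference; what is measured is the change of level, not the error of either level.

This pair: a change of 0.5 kcal/mol in the difference, within the 0.5 kcal/mol that covers eight pairs in ten; the ranking is the same both times: the methoxycarbonyloxy member lies lower at B3LYP-D3(BJ)/def2-SVP and at B3LYP-D3(BJ)/def2-TZVP.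

How often such an estimate holds was counted on some computed cases of the class; for further cases it may hold less often.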